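Look at the groups around the reacting atoms in `COC(=O)[C:8](C#N)=[N+:3]=[N-:9]`. C8 carries an ester group and a cyano group, and it is double-bonded to N3, which bears a formal positive charge; N9 at the end bears a formal negative charge. Now look at `O=S(=O)(c1ccc(Cl)cc1)[C:7]#[N:6]`. C7 carries a sulfonyl group with a chlorophenyl ring on the sulfur, and it is triple-bonded to N6. Here is the whole change:

`COC(=O)[C:8](C#N)=[N+:3]=[N-:9].O=S(=O)(c1ccc(Cl)cc1)[C:7]#[N:6]>>COC(=O)[C@@:8]1(C#N)[N:3]=[N:9][N:6]=[C:7]1S(=O)(=O)c1ccc(Cl)cc1`

As drawn, from left to right, this step is a 1,3-dipolar cycloaddition of a diazo compound to a cyano group.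

What must happen to the bonds? Two bonds form, C8-C7 and N9-N6. C8-N3 drops to a single bond, and C7-N6 drops to a double bond. At the saddle point, the reacting atoms C8, N3, N9, N6 and C7 form a ring of five atoms.

The saddle point and the minima on both sides were optimised at B3LYP-D3(BJ)/def2-SVP. Every other level you will meet is a single point on those geometries. You have three questions to ask. How high is the barrier at the geometry's own level? What do the other levels give? And what is the shift from the geometry's own level to each of them?

We need a convention before any energy appears: unless something else is named, barriers are counted from the separated molecules and given in electronic energy, in the gas phase, at B3LYP-D3(BJ)/def2-SVP. For the geometry's own level, the calculation finds a barrier of 13.6 kcal/mol at B3LYP-D3(BJ)/def2-SVP in the gas phase, in electronic energy, above the separated molecules. What of the single points? The list opens with a barrier of 19.9 kcal/mol at PBE0-D3(BJ)/def2-TZVP//B3LYP-D3(BJ)/def2-SVP in the gas phase, in electronic energy, above the separated molecules. Next comes a barrier of 21.5 kcal/mol at ωB97M-V/def2-TZVP//B3LYP-D3(BJ)/def2-SVP in the gas phase, in electronic energy, above the separated molecules. The last two levels share a functional and differ in basis set. One member of the pair gives a barrier of 18.3 kcal/mol at ωB97X-D/def2-SVP//B3LYP-D3(BJ)/def2-SVP in the gas phase, in electronic energy, above the separated molecules. Its partner gives a barrier of 25.8 kcal/mol at ωB97X-D/def2-TZVP//B3LYP-D3(BJ)/def2-SVP in the gas phase, in electronic energy, above the separated molecules.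

Now, what about the two ends of the step? You start again from the geometry's own level, with a reaction energy of -3.6 kcal/mol at B3LYP-D3(BJ)/def2-SVP in the gas phase, in electronic energy, between the separate, relaxed molecules of the two sides. In the same order of levels, the step then shows a reaction energy of -5.4 kcal/mol at PBE0-D3(BJ)/def2-TZVP//B3LYP-D3(BJ)/def2-SVP in the gas phase, in electronic energy, between the separate, relaxed molecules of the two sides. You then have a reaction energy of -4.3 kcal/mol at ωB97M-V/def2-TZVP//B3LYP-D3(BJ)/def2-SVP in the gas phase, in electronic energy, between the separate, relaxed molecules of the two sides. The pair that shares a functional brings a reaction energy of -6.5 kcal/mol at ωB97X-D/def2-SVP//B3LYP-D3(BJ)/def2-SVP in the gas phase, in electronic energy, between the separate, relaxed molecules of the two sides. Beside it stands a reaction energy of -0.3 kcal/mol at ωB97X-D/def2-TZVP//B3LYP-D3(BJ)/def2-SVP in the gas phase, in electronic energy, between the separate, relaxed molecules of the two sides.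

That leaves the third question, and you can take the levels in the order you have just used. From B3LYP-D3(BJ)/def2-SVP to PBE0-D3(BJ)/def2-TZVP//B3LYP-D3(BJ)/def2-SVP the barrier, counted from the separated molecules, rises by 6.3 kcal/mol; both barriers are in electronic energy in the gas phase. From B3LYP-D3(BJ)/def2-SVP to ωB97M-V/def2-TZVP//B3LYP-D3(BJ)/def2-SVP the barrier, counted from the separated molecules, rises by 7.9 kcal/mol; both barriers are in electronic energy in the gas phase. For the pair, begin with the same member as before: from B3LYP-D3(BJ)/def2-SVP to ωB97X-D/def2-SVP//B3LYP-D3(BJ)/def2-SVP the barrier, counted from the separated molecules, rises by 4.7 kcal/mol; both barriers are in electronic energy in the gas phase. To finish, from B3LYP-D3(BJ)/def2-SVP to ωB97X-D/def2-TZVP//B3LYP-D3(BJ)/def2-SVP the barrier, counted from the separated molecules, rises by 12.2 kcal/mol; both barriers are in electronic energy in the gas phase.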